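Let us put the whole step on the board: `CCOC(=O)/[CH:7]=[CH:5]/[CH:4]=[CH:1]/COC[CH:6]=[CH2:8]>>CCOC(=O)[C@@H:7]1[CH2:8][C@H:6]2COC[C@@H:1]2[CH:4]=[CH:5]1`. C7 carries the ester group. C1 carries a methylene of the tether, and that tether runs through an oxygen and another methylene to C6. C8 is a bare methylene end, and C4 and C5 each bear one hydrogen.

The step drawn here, read from left to right, is an intramolecular Diels-Alder reaction.

Reading the drawing, we see two bonds form, C1-C6 and C7-C8. C4-C5 rises to a double bond, and C1-C4, C5-C7 and C6-C8 each drop to a single bond. The product is a six-membered carbocycle fused to a five-membered ring that holds the oxygen.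

We find the saddle point and the minima on both sides at B3LYP-D3(BJ)/def2-SVP, in gas phase, and every other level here is a single point on those structures. The ring fusion at the saddle point is trans, and the carbonyl group on C7 is s-cis. Two questions stay open for us. How high is the barrier for this step, and how far does the number differ from one level to the next?

Barriers are counted from the reactant at its lowest located minimum; unless something else is named they are given in electronic energy, in the gas phase, at B3LYP-D3(BJ)/def2-SVP. The calculation gives a 21.2 kcal/mol barrier in electronic energy above the reactant at its lowest located minimum at B3LYP-D3(BJ)/def2-SVP in the gas phase. For the step as a whole we have a -29.4 kcal/mol reaction energy in electronic energy between the separate, relaxed molecules of the two sides at B3LYP-D3(BJ)/def2-SVP in the gas phase.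

What does another basis set give on these same structures? We compute a 20.7 kcal/mol barrier in electronic energy above the reactant at its lowest located minimum at B3LYP-D3(BJ)/6-31G(d)//B3LYP-D3(BJ)/def2-SVP in the gas phase. The step as a whole comes out at a -29.3 kcal/mol reaction energy in electronic energy between the separate, relaxed molecules of the two sides at B3LYP-D3(BJ)/6-31G(d)//B3LYP-D3(BJ)/def2-SVP in the gas phase. Going from B3LYP-D3(BJ)/def2-SVP to B3LYP-D3(BJ)/6-31G(d)//B3LYP-D3(BJ)/def2-SVP, in electronic energy in the gas phase, moves the barrier, counted from the reactant at its lowest located minimum, by 0.5 kcal/mol, which counts as about the same.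

And with that basis set kept and the dispersion term taken away? On the same geometries we now have a 27.6 kcal/mol barrier in electronic energy above the reactant at its lowest located minimum at B3LYP/6-31G(d)//B3LYP-D3(BJ)/def2-SVP in the gas phase. Beside it stands a -23.3 kcal/mol reaction energy in electronic energy between the separate, relaxed molecules of the two sides at B3LYP/6-31G(d)//B3LYP-D3(BJ)/def2-SVP in the gas phase. Going from B3LYP-D3(BJ)/def2-SVP to B3LYP/6-31G(d)//B3LYP-D3(BJ)/def2-SVP, in electronic energy in the gas phase, raises the barrier, counted from the reactant at its lowest located minimum, by 6.4 kcal/mol.

What about a different functional in a different basis set? Now we write down a 24.6 kcal/mol barrier in electronic energy above the reactant at its lowest located minimum at M06-2X/6-311+G(d,p)//B3LYP-D3(BJ)/def2-SVP in the gas phase. Next to that barrier goes a -31.9 kcal/mol reaction energy in electronic energy between the separate, relaxed molecules of the two sides at M06-2X/6-311+G(d,p)//B3LYP-D3(BJ)/def2-SVP in the gas phase. Going from B3LYP-D3(BJ)/def2-SVP to M06-2X/6-311+G(d,p)//B3LYP-D3(BJ)/def2-SVP, in electronic energy in the gas phase, raises the barrier, counted from the reactant at its lowest located minimum, by 3.4 kcal/mol.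

One more name remains on our board, so what does it give? The computed value is a 25.6 kcal/mol barrier in electronic energy above the reactant at its lowest located minimum at ωB97M-V/def2-TZVP//B3LYP-D3(BJ)/def2-SVP in the gas phase. With it comes a -34.0 kcal/mol reaction energy in electronic energy between the separate, relaxed molecules of the two sides at ωB97M-V/def2-TZVP//B3LYP-D3(BJ)/def2-SVP in the gas phase. Going from B3LYP-D3(BJ)/def2-SVP to ωB97M-V/def2-TZVP//B3LYP-D3(BJ)/def2-SVP, in electronic energy in the gas phase, raises the barrier, counted from the reactant at its lowest located minimum, by 4.4 kcal/mol.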